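Which barrier and which reaction energy does each level of theory give for the step below?

Read the drawing before anything else: `Clc1cccc(/[CH:2]=[CH:5]\[CH2:6][O:9][C:1]#[N:4])c1>>Clc1cccc([C@H:2]([N:4]=[C:1]=[O:9])[CH:5]=[CH2:6])c1`. On the left, the chlorophenyl ring sits on C2, and C2 is double-bonded to C5. C5 is joined to the methylene carbon C6, and C6 carries O9, the oxygen of the cyanate group, in which C1 is triple-bonded to N4. On the right, N4 sits on C2, next to the chlorophenyl ring, and C5 and C6 form a terminal vinyl group. The bond N4-C2 forms and the bond O9-C6 breaks. Along the chain, C5-C2 drops to a single bond and C6-C5 rises to a double bond. In the cyanate group, C1-O9 rises to a double bond, and N4-C1 is drawn double on the right.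

As drawn, from left to right, this step is a [3,3]-sigmatropic rearrangement of an allylic cyanate or thiocyanate to an isocyanate or isothiocyanate.

At the saddle point the reacting atoms C2, C5, C6, O9, C1 and N4 form a ring of six atoms. The saddle point and the minima on both sides were optimised at B3LYP-D3(BJ)/def2-SVP, and every other level named below is a single point on those structures. How high does the saddle point stand above the reactant? How far does that number differ from level to level?

Energies are given in electronic energy at B3LYP-D3(BJ)/def2-SVP in the gas phase, unless something else is named, and a barrier is counted from the reactant at its lowest located minimum.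

For the level of the optimisation, the calculation finds a barrier of 14.8 kcal/mol in electronic energy above the reactant at its lowest located minimum at B3LYP-D3(BJ)/def2-SVP in the gas phase. The same level assigns the step a reaction energy in electronic energy between the reactant and the product, each at its lowest located minimum at B3LYP-D3(BJ)/def2-SVP in the gas phase that comes to -27.7 kcal/mol.

Next come the single points, starting with the two levels that share a functional and differ in basis set. The first of these yields a barrier of 23.4 kcal/mol in electronic energy above the reactant at its lowest located minimum at M06-2X/6-31G(d)//B3LYP-D3(BJ)/def2-SVP in the gas phase. For the step as a whole it has a reaction energy in electronic energy between the reactant and the product, each at its lowest located minimum at M06-2X/6-31G(d)//B3LYP-D3(BJ)/def2-SVP in the gas phase that comes to -21.9 kcal/mol. In electronic energy in the gas phase, the change from B3LYP-D3(BJ)/def2-SVP to M06-2X/6-31G(d)//B3LYP-D3(BJ)/def2-SVP raises the barrier, counted from the reactant at its lowest located minimum, by 8.6 kcal/mol.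

What does the second of these levels give for the same saddle point and the same two minima? Its single points yield a barrier of 22.1 kcal/mol in electronic energy above the reactant at its lowest located minimum at M06-2X/def2-TZVP//B3LYP-D3(BJ)/def2-SVP in the gas phase. The step as a whole then has a reaction energy in electronic energy between the reactant and the product, each at its lowest located minimum at M06-2X/def2-TZVP//B3LYP-D3(BJ)/def2-SVP in the gas phase that comes to -23.1 kcal/mol. In electronic energy in the gas phase, the change from B3LYP-D3(BJ)/def2-SVP to M06-2X/def2-TZVP//B3LYP-D3(BJ)/def2-SVP raises the barrier, counted from the reactant at its lowest located minimum, by 7.3 kcal/mol.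

And the remaining level, with its other functional? On these structures the computed result is a barrier of 19.5 kcal/mol in electronic energy above the reactant at its lowest located minimum at ωB97M-V/def2-TZVP//B3LYP-D3(BJ)/def2-SVP in the gas phase. For the step as a whole there is a reaction energy in electronic energy between the reactant and the product, each at its lowest located minimum at ωB97M-V/def2-TZVP//B3LYP-D3(BJ)/def2-SVP in the gas phase that comes to -25.1 kcal/mol. In electronic energy in the gas phase, the change from B3LYP-D3(BJ)/def2-SVP to ωB97M-V/def2-TZVP//B3LYP-D3(BJ)/def2-SVP raises the barrier, counted from the reactant at its lowest located minimum, by 4.7 kcal/mol.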